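The step is drawn as `C/[CH:5]=[C:3](\C)[N:8](C)[C:1](=O)O>>C[CH:5]([C:1](=O)O)/[C:3](C)=[N:8]/C`, and in the left-hand structure nitrogen N8 bears a methyl group and the carboxyl carbon C1, while C3 beside it bears a methyl group and C5 bears a methyl group and one hydrogen. Sorted by what happens to the bonds, this step stands with steps that start from one molecule, from two public data sets, recomputed at one level, in which likewise a carbon-carbon bond forms, a carbon-nitrogen bond breaks, a carbon-nitrogen single bond becomes a double bond and a carbon-carbon double bond becomes a single bond. The sorting looks at the changing bonds and at which of them share an atom, at nothing beyond in the molecule; the members hold up to 10 non-hydrogen atoms. The reactant is a carbamic acid: C1 carries a carbonyl oxygen and a hydroxyl group, and its third neighbour is N8. That nitrogen has three carbon neighbours, namely C1, C3 and its methyl carbon, and it has no hydrogen. C3 and C5 are the two carbons of the double bond, with C3 as the end attached to N8, which places C5 three bonds from C1 along the chain through nitrogen. In the step a new bond C1-C5 forms and N8-C1 breaks. C3-C5 drops to a single bond, and N8-C3 rises to a double bond. At the saddle point the reacting atoms C1, C5, C3 and N8 form a ring of four atoms. The product is an imine that carries a carboxylic acid: the carboxyl group stands on C5, beside the methyl group and the hydrogen of that carbon, and N8 is double-bonded to C3, with its methyl group as its other neighbour. B3LYP-D3(BJ)/def2-SVP for energies, geometries and harmonic frequencies alike, an ideal gas at 298.15 K and 1 atm; in this class one molecule passes through the saddle point, and barriers count from the minimum at the reactant end of the path. Three terms lead from the electronic barrier to the free energy of activation: zero-point energy, thermal enthalpy, and minus the temperature times the entropy, each as a change. In free energy the barrier of this step reads 50.8 kcal/mol, in electronic energy 53.0 kcal/mol: they differ by the correction, -2.2 kcal/mol. 194 steps counted for the class: a median correction of -1.7 kcal/mol, four in five between -3.4 kcal/mol and -0.6 kcal/mol; this step's correction lies inside that range. With 1.7 kcal/mol taken off, the electronic barrier met the barrier in free energy within 1.7 kcal/mol in at least four of five counted steps; the same serves for a further step of the class. The rule's answer for this step is 51.3 kcal/mol, the calculated barrier 50.8 kcal/mol; they part by 0.5 kcal/mol: inside the margin.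

How often such an estimate holds was counted on some computed cases of the class; for further cases it may hold less often.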